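`[CH2:1]=[N+:3]=[N-:2].CCOC(=O)C[C:6]#[CH:4]>>CCOC(=O)C[C:6]1=[CH:4][N:2]=[N:3][CH2:1]1`

`CC(=O)[CH:1]=[N+:3]=[N-:2].CCOC(=O)C[C:6]#[CH:4]>>CCOC(=O)C[C:6]1=[CH:4][N:2]=[N:3][C@H:1]1C(C)=O`

The two reactions shown share their class: either one, taken from left to right as drawn, is a 1,3-dipolar cycloaddition of a diazo compound to an alkyne.

The hydrogen member and the acetyl member share one left-hand partner, an alkyne with a hydrogen on its terminal carbon C4 and, on C6, a methylene group that carries the ethyl ester. Beside it on the left-hand side stands a diazo compound in each case, with the chain C1, N3, N2: N3 bears the formal positive charge and N2 the formal negative charge. The right-hand side of each reaction is a single molecule, a ring of five atoms in the order C1, C6, C4, N2, N3, with no formal charges. Two bonds are new there, C1-C6 and N2-C4. The C1-N3 bond drops to a single bond, and C6-C4, a triple bond on the left-hand side, stands as a double bond in the ring. The one group that is changed sits on C1, an atom whose bonds change, on both sides of the reaction. In the hydrogen member, C1 carries two hydrogens on the left-hand side and in the ring, and one of them is the group in question. In the acetyl member, an acetyl group stands in its place, bonded to C1 through its carbonyl carbon, in the diazo compound and in the ring alike.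

In the solvent model no structure is relaxed again: reactants and products stand as optimised in the gas phase; lower means further towards the negative; at 1.0 kcal/mol or less apart, two reaction energies are too close to call; for both members the reaction energy is taken between the separate, relaxed molecules of the two sides, right-hand side less left-hand side; the four reaction energies are electronic energies, computed at B3LYP-D3(BJ)/def2-SVP. The hydrogen member has a reaction energy of -57.0 kcal/mol in the gas phase, the acetyl member one of -52.1 kcal/mol; the difference comes to 4.9 kcal/mol, and the lower value belongs to the hydrogen member. In a conductor-like polarizable continuum model of toluene, -57.2 kcal/mol is computed as the reaction energy of the hydrogen member, -50.3 kcal/mol as that of the acetyl member; the difference comes to 6.9 kcal/mol, and the lower value belongs to the hydrogen member. The acetyl member's reaction energy less the hydrogen member's equals the energy of an exchange on paper, in which the acetyl member's reaction runs forwards and the hydrogen member's backwards. Putting the conductor-like model of toluene in place of the gas phase shifts the hydrogen member's reaction energy by -0.2 kcal/mol and the acetyl member's by +1.8 kcal/mol; with its sign, the difference is +4.9 kcal/mol before and +6.9 kcal/mol after the change, 2.0 kcal/mol apart. For 329 pairs from 315 reactions of the class, one reaction energy shifts by 0.5 kcal/mol and a pair's difference by 0.3 kcal/mol (median sizes); in eight pairs out of ten the difference changes by 0.8 kcal/mol at most; a lower member is named in the gas phase in 261 pairs; in the conductor-like model of toluene that member stays lower in 241, gives way in none, and the call is too close in 20; that count includes this pair. For one more pair from the class, the difference in the gas phase is kept as the estimate in the conductor-like model of toluene, with 0.8 kcal/mol either way covering eight cases out of ten; of the 261 ranked pairs the ranking survives in 241; for a single reaction energy the median shift is 0.5 kcal/mol, above the difference's 0.3 kcal/mol yet under two times that; whether the continuum model is right in itself, these counts do not say. For this pair the rule is off by 2.0 kcal/mol, a miss outside the 0.8 kcal/mol that covers eight pairs in ten; in the gas phase as in the conductor-like model of toluene, the lower reaction energy belongs to the hydrogen member.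

How often such an estimate holds was counted on some computed cases of the class; for further cases it may hold less often.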